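`C[C:8]#[N+:1][C-:2](Oc1ccccc1)[CH:7]=[CH2:9]>>C[C:8]1=[N:1][C:2](Oc2ccccc2)=[CH:7][CH2:9]1`

`CO[C-:2]([CH:7]=[CH2:9])[N+:1]#[C:8]C>>CO[C:2]1=[CH:7][CH2:9][C:8](C)=[N:1]1`

One class holds both reactions shown: taken from left to right as drawn, either one is a 1,5-electrocyclisation of a C-vinyl nitrile ylide.

One swap separates the two: the phenoxy member has a phenyl ring on the oxygen at C2, the methoxy member a methyl group on that oxygen. The bond changes are the same in both members, so I note them once. Left-hand side: an open chain. C8, carrying a methyl group, is triple-bonded to N1, which bears the formal plus charge. N1 is bonded to C2, which bears the formal minus charge, the oxygen of the changed group and a vinyl unit, with C7 double-bonded to the terminal C9. Right-hand side: a neutral five-membered ring made of C8, N1, C2, C7 and C9. The C8-C9 bond is new and closes the ring. C2-C7 rises to a double bond. C7-C9 drops to a single bond. The carbon-nitrogen triple bond is gone, with a double bond in its place, and both formal charges are gone too. The changed group is bound through its oxygen to C2 on each side, which puts it directly on an atom whose bonds change: on the left at the carbon with the formal minus charge, on the right at the ring carbon between N1 and C7.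

Lower means further towards the negative; at 1.0 kcal/mol or less apart, two reaction energies are too close to call; a reaction energy is, for both members, the difference between the reactant and the product, each at its lowest located minimum, left-hand side subtracted from right-hand side; only the kind of energy changes; level and medium stay B3LYP-D3(BJ)/def2-SVP and the gas phase; neither kind of energy has structures of its own: structures and harmonic frequencies are those of B3LYP-D3(BJ)/def2-SVP; in the free energies the temperature is 298.15 K and each molecule is an ideal gas at 1 atm.

Taken in electronic energy, the reaction energy is -43.7 kcal/mol in the phenoxy member's case and -45.8 kcal/mol in the methoxy member's: the methoxy member is lower in reaction energy by 2.1 kcal/mol.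

In free energy the phenoxy member shows a reaction energy of -40.4 kcal/mol, the methoxy member one of -41.8 kcal/mol; the methoxy member's reaction energy is the lower of the two, by 1.4 kcal/mol.

The difference, the methoxy member's reaction energy less the phenoxy member's, is itself a reaction energy: that of a formal exchange, the methoxy member's reaction run forwards and the phenoxy member's run backwards.

From electronic energy to free energy, +3.3 kcal/mol is the shift of the phenoxy member's reaction energy and +4.0 kcal/mol that of the methoxy member's: the difference goes from -2.1 kcal/mol to -1.4 kcal/mol, a change of 0.7 kcal/mol.

Within the class (112 counted pairs from 98 reactions), 0.6 kcal/mol is the median size of a difference's change, 3.9 kcal/mol that of a reaction energy's shift; in eight pairs out of ten the change is 1.1 kcal/mol or less; 81 pairs can be ranked in electronic energy, and in free energy the ranking is unchanged in 78, reversed in none and lost, as too close, in 3; this pair is part of that count.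

If a further pair from the class is to be judged, estimate the difference in free energy by the one in electronic energy; eight times out of ten the two lie within 1.1 kcal/mol; the ranking is kept in 78 of 81 ranked pairs; for a single reaction energy the median shift is 3.9 kcal/mol, two times the difference's 0.6 kcal/mol or more; agreement between the two settings is counted; the accuracy of the harmonic treatment is a separate matter.

The rule, applied to this pair, misses by 0.7 kcal/mol, within the 1.1 kcal/mol allowed; and the methoxy member keeps the lower reaction energy from electronic energy to free energy.

How often such an estimate holds was counted on some computed cases of the class; for further cases it may hold less often.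

With the geometries unchanged, a better level, ωB97M-V/def2-TZVP, gives electronic reaction energies of -52.5 kcal/mol for the phenoxy member and -54.4 kcal/mol for the methoxy member.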